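`Fc1cc(F)cc([N+:6]([BH3-:4])=[CH2:1])c1>>Fc1cc(F)cc([N:6]([BH2:4])[CH3:1])c1`

`COc1ccc([N+:6]([BH3-:4])=[CH2:1])cc1>>COc1ccc([N:6]([BH2:4])[CH3:1])cc1`

Taken from left to right as drawn, each of the two reactions is a hydride shift from boron to carbon in the Lewis adduct of a borane and an imine.

One thing separates the two structures: the ring on N6, which is a 3,5-difluorophenyl ring in the 3,5-difluorophenyl member and a 4-methoxyphenyl ring in the 4-methoxyphenyl member. The left-hand side of each reaction is one molecule. There N6 is double-bonded to the methylene carbon C1 and also bears the boron atom B4, which has three hydrogens, H4 among them. N6 has a formal positive charge and B4 a formal negative charge. The right-hand side is again one molecule, with both formal charges gone: C1 is a methyl carbon and B4 has two hydrogens. In both reactions the H4-C1 bond is new on the right-hand side. The B4-H4 bond is lost, and C1-N6 drops to a single bond. The changed ring is bonded directly to N6 on both sides, and N6 is an atom whose bonds change. The two fluorine atoms of the 3,5-difluorophenyl member sit at the meta positions of that ring, and the methoxy group of the 4-methoxyphenyl member sits at its para position, further off from the reacting atoms.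

The structures of reactants and products were optimised once, at B3LYP-D3(BJ)/def2-SVP, and both levels use them; gas phase and electronic energy are common to the four reaction energies; one definition serves both members: right-hand side less left-hand side, taken between the reactant and the product, each at its lowest located minimum; lower means more negative or less positive, and a lower member is named only where the two differ by more than 1.0 kcal/mol.

At B3LYP/def2-SVP the reaction energy of the 3,5-difluorophenyl member is -34.0 kcal/mol and that of the 4-methoxyphenyl member -30.6 kcal/mol: a difference of 3.4 kcal/mol, and the 3,5-difluorophenyl member lies lower.

For the reaction energy at B3LYP-D3(BJ)/def2-SVP the calculation returns -33.8 kcal/mol for the 3,5-difluorophenyl member and -30.4 kcal/mol for the 4-methoxyphenyl member; the 3,5-difluorophenyl member's reaction energy is the lower of the two, by 3.4 kcal/mol.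

Subtracting the 3,5-difluorophenyl member's reaction energy from the 4-methoxyphenyl member's gives the energy of a formal exchange: the 4-methoxyphenyl member's reaction forwards, the 3,5-difluorophenyl member's backwards.

Putting B3LYP-D3(BJ)/def2-SVP in place of B3LYP/def2-SVP shifts the 3,5-difluorophenyl member's reaction energy by +0.2 kcal/mol and the 4-methoxyphenyl member's by +0.2 kcal/mol: the difference stays at +3.4 kcal/mol, the same to the tenth.

Within the class (130 counted pairs from 95 reactions), by size, reaction energies shift by 0.3 kcal/mol in the median and differences change by 0.2 kcal/mol; eight in ten differences change by no more than 0.5 kcal/mol; a lower member can be named at B3LYP/def2-SVP in 83 pairs: at B3LYP-D3(BJ)/def2-SVP the same member is lower in 78, the other in none, and the call is too close in 5; this pair was itself counted for the class.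

In the case of one more pair from this class, the difference at B3LYP-D3(BJ)/def2-SVP can be put equal to the one at B3LYP/def2-SVP, a rule that is off by 0.5 kcal/mol or less eight times out of ten; of the 83 ranked pairs the ranking survives in 78; single reaction energies are shifted more, but less than twice as much: 0.3 kcal/mol against 0.2 kcal/mol in the median; what is measured is the change of level, not the error of either level.

In this pair the difference is the same to the tenth at both settings, within the rule's 0.5 kcal/mol; at B3LYP/def2-SVP as at B3LYP-D3(BJ)/def2-SVP, the lower reaction energy belongs to the 3,5-difluorophenyl member.

How often such an estimate holds was counted on some computed cases of the class; for further cases it may hold less often.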